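`FC(F)(F)c1ccc(-[n:1]2[n:6][cH:3][n:9][n:8]2)cc1`

What happens to the barrier for losing dinitrogen when the group on N1 is changed from 4-(trifluoromethyl)phenyl to trifluoromethyl?

Let us start from the drawing, with the 4-(trifluoromethyl)phenyl member: `FC(F)(F)c1ccc(-[n:1]2[n:6][cH:3][n:9][n:8]2)cc1>>FC(F)(F)c1ccc([N-:1][N+:6]#[CH:3])cc1.[N:9]#[N:8]`. The trifluoromethyl member is the same step: `FC(F)(F)[n:1]1[n:6][cH:3][n:9][n:8]1>>FC(F)(F)[N-:1][N+:6]#[CH:3].[N:9]#[N:8]`. In each reactant N1 stands in a five-membered ring of four nitrogens and one carbon, bonded to N6 and N8 and bearing the varied group. The bonds C3-N9 and N1-N8 break, N8 and N9 leave as dinitrogen, and N1 ends with a formal negative charge beside the triple bond drawn for C3-N6. The varied group therefore sits directly on an atom that loses a bond. In the 4-(trifluoromethyl)phenyl member a benzene ring stands between N1 and the trifluoromethyl group, which sits para to N1.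

From these structures the forecaster reasoned that a trifluoromethyl group directly on N1 would pull hard on the nitrogen lone pair and drain the ring. That pull should weaken N1-N8 and leave the reactant less comfortable. The same pull should steady the negative charge gathering on N1 in the transition state and the product. The forecaster thought the aryl ring would help by a milder route, spreading that charge by conjugation. It expected the ring to stabilize the reactant by conjugation as well. The forecaster expected the trifluoromethyl member to have the lower barrier, and it guessed a size for the gap.

Now for the energies: here the level is ωB97M-V/def2-TZVP//B3LYP-D3(BJ)/def2-SVP in the gas phase, energies are told in electronic energy and a barrier is measured from the reactant at its lowest located minimum, save where something else is named. On the ranking of the two members, the blind forecast that the trifluoromethyl member would have the lower barrier holds: the barrier in electronic energy above the reactant at its lowest located minimum at ωB97M-V/def2-TZVP//B3LYP-D3(BJ)/def2-SVP in the gas phase for the trifluoromethyl member, 38.4 kcal/mol, is lower than that for the 4-(trifluoromethyl)phenyl member, 46.8 kcal/mol. The blind forecast of 3.0 kcal/mol for the gap by which the trifluoromethyl member would lie below the other, both barriers taken in electronic energy above the reactant at its lowest located minimum at ωB97M-V/def2-TZVP//B3LYP-D3(BJ)/def2-SVP in the gas phase, came out 5.4 kcal/mol too small. Going from one member to the other, the barrier in electronic energy above the reactant at its lowest located minimum at ωB97M-V/def2-TZVP//B3LYP-D3(BJ)/def2-SVP in the gas phase of the trifluoromethyl member lies 8.4 kcal/mol below that of the 4-(trifluoromethyl)phenyl member.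

Next, look inside each transition state, where bond orders are Wiberg bond orders in the IAO basis, at B3LYP-D3(BJ)/def2-SVP. The bonds to ask about are N1-N8, on the atom that bears the group, and C3-N9, whose two atoms are not bonded to N1. How far have they come? The two members are about the same in the mean share of their change in bond order that the two breaking bonds have made, the share of its change in bond order that C3-N9 has made, the share of its change in bond order that N1-N8 has made and the synchronicity, all at the transition state. Along the path, the transition state is late in both members.

The step ends with the drawn products apart, and there the reaction energy in electronic energy between the separate, relaxed molecules of the two sides at ωB97M-V/def2-TZVP//B3LYP-D3(BJ)/def2-SVP in the gas phase for the trifluoromethyl member, 11.3 kcal/mol, is lower than that for the 4-(trifluoromethyl)phenyl member, 20.8 kcal/mol. The two barriers can also be read from the geometry calculation itself: the barrier in electronic energy above the reactant at its lowest located minimum at B3LYP-D3(BJ)/def2-SVP in the gas phase for the trifluoromethyl member, 33.2 kcal/mol, is lower than that for the 4-(trifluoromethyl)phenyl member, 39.3 kcal/mol.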